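Take the step as it stands on the board and read it from left to right with me: `C=C/[CH:6]=[CH:3]\[CH:9]=[C:8](\C(F)(F)F)[CH2:5]CC>>C=C[CH2:6]/[CH:3]=[CH:9]\[C:8](C(F)(F)F)=[CH:5]\CC`.

The forecaster thought that H5 would bridge the two ends of a chain, C5 and C6, while the double bonds slid over by one position. Now trace that chain for yourselves. H5 sits on C5, a carbon with two hydrogens that also carries an ethyl group. C5 is joined to C8, and C8 bears the trifluoromethyl group. C8 is double-bonded to C9, C9 is joined to C3 by a single bond, and C3 is double-bonded to C6, which bears a vinyl group. Which bonds change as drawn? H5-C6 forms and H5-C5 breaks. C5-C8 rises to a double bond, C9-C3 rises to a double bond, C8-C9 drops to a single bond, and C3-C6 drops to a single bond.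

The step drawn here, read from left to right, is a [1,5]-sigmatropic hydrogen shift.

How hard should that shift be, seen from the structures alone? The forecaster reasoned that the hydrogen would have to be shared between two carbons with little help from either side. It judged that the carbon-hydrogen bond at C5 would loosen somewhat willingly, given the ethyl group there. The forecaster argued that the trifluoromethyl group on C8 would raise the barrier slightly. From these points the forecaster reasoned its way to one figure for the barrier.

And the shape of the transition state? The forecaster expected two nearly equal carbon-hydrogen distances. It argued that some conjugation would be lost at the vinyl group and, mistakenly, that the product diene had extra substituents that would partly make up for this; in fact the double bonds are no more substituted in the product than in the reactant. The forecaster reasoned that the step would run slightly uphill and that the forming bond would therefore be marginally longer, a mistaken inference, since by Hammond's postulate an uphill step points to a later transition state with a shorter forming bond. The forecaster concluded that the transition state should stand centrally.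

Now you can put numbers against all of that, energies to begin with. Unless something else is named, an energy here is an electronic energy at ωB97M-V/def2-TZVP on geometries from B3LYP-D3(BJ)/def2-SVP in the gas phase, and a barrier is counted from the reactant at its lowest located minimum. Between the two ends of the step, the calculation gives a reaction energy of 7.2 kcal/mol in electronic energy between the separate, relaxed molecules of the two sides at ωB97M-V/def2-TZVP//B3LYP-D3(BJ)/def2-SVP in the gas phase. How high is the climb between them? For that climb you get a 44.0 kcal/mol barrier in electronic energy above the reactant at its lowest located minimum at ωB97M-V/def2-TZVP//B3LYP-D3(BJ)/def2-SVP in the gas phase. The blind forecast of 33.0 kcal/mol for the barrier in electronic energy above the reactant at its lowest located minimum at ωB97M-V/def2-TZVP//B3LYP-D3(BJ)/def2-SVP in the gas phase was 11.0 kcal/mol too low.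

Next, the distances, beginning with the bond that has to go. The reactant has an H5-C5 distance of 1.10 Å at the reactant end of the path, and the optimised saddle point has an H5-C5 distance of 1.42 Å at the transition state. The forecast of 1.42 Å for H5-C5 was exactly right, which counts as a hit.

What about the other side of the hydrogen? The saddle point also carries an H5-C6 distance of 1.46 Å. As for the forming side, the forecast of 1.46 Å for H5-C6 was exactly right, which counts as a hit. At the far end of the step you find an H5-C6 distance of 1.10 Å at the product end of the path. Put the two saddle-point distances side by side: H5-C6 at the transition state, 1.46 Å, is longer than H5-C5, 1.42 Å.

Before we go on to bonding, one note on the quantities involved. The charges are IAO charges and the bond orders are of Wiberg's kind, in the IAO basis, at B3LYP-D3(BJ)/def2-SVP. What does the path look like as a whole? The path runs in one stage, and along the path H5-C5 and H5-C6 change together. The saddle point has a single imaginary frequency of 1523i cm-1. In that motion, of the stretching of the two forming and breaking bonds in the imaginary mode, H5-C5 makes up 53%.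

Where does the charge sit? For the travelling atom you can read H5 with a charge of 0.14 e at the reactant end of the path and H5 with a charge of 0.13 e at the transition state. The carbon it leaves shows C5 with a charge of -0.24 e at the reactant end of the path and C5 with a charge of -0.17 e at the transition state. The carbon it reaches shows C6 with a charge of -0.13 e at the reactant end of the path and C6 with a charge of -0.19 e at the transition state.

Now go along the chain at the saddle point. The computed structure has a bond order of 1.35 for C5-C8 and a bond order of 1.54 for C9-C3. Beside these stand a bond order of 1.36 for C8-C9 and a bond order of 1.29 for C3-C6. Around the hydrogen itself you have a bond order of 0.43 for H5-C6 and a bond order of 0.46 for H5-C5.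

How far have those two bonds come? H5-C6 stands at 47% of its change in bond order, and H5-C5 stands at 51% of its change in bond order. On average the two forming and breaking bonds stand at 49% of their change in bond order.

So what kind of transition state is this? The blind forecast that the transition state would be central holds: the transition state is central.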